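Study notes, read off the drawing. On the pyrone `O=c1o[cH:6][cH:8][cH:2][c:9]1F`, C6 carries a hydrogen and sits right next to the ring oxygen, while C9 carries the fluorine and sits next to the carbonyl carbon of the ring. C8 and C2 lie between them, each with a hydrogen. On `C[C:3]#[C:4]SC`, C4 carries the methylthio group and C3 carries the methyl group. The step as drawn: `O=c1o[cH:6][cH:8][cH:2][c:9]1F.CS[C:4]#[C:3]C>>CS[C:4]1=[C:3](C)[C@:9]2(F)C(=O)O[C@H:6]1[CH:8]=[CH:2]2`. Two bonds form, C9-C3 and C6-C4, and no bond breaks. In the product, C3-C4 is drawn as a double bond, and so is C2-C8.

As drawn, from left to right, this step is a Diels-Alder reaction of a 2-pyrone with an alkyne.

One would expect C6 to tolerate positive character well, because the ring oxygen should support it. C9 should be the terminus that pushes electron density outward most readily. The forecaster mistakenly held that the sulfur lone pair should stabilise negative character at C4, and that the methyl group should leave C3 as the more electron-poor site; in fact that lone pair is a π donor, which makes C3 the nucleophilic end of the alkyne. The forecaster concluded that C9-C3 would change before C6-C4, with C6-C4 closing as the second bond. The forecaster pictured a central transition state. The forecaster reasoned that no bond would break, so the step should run as one event, and the path should run in one stage. The forecaster judged that neither partner would be strongly activated for the other. The pyrone should also have to give up some delocalisation on the way, and that should keep the barrier up.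

Now the calculation: unless something else is named, an energy here is an electronic energy at B3LYP-D3(BJ)/def2-SVP in the gas phase, and a barrier is counted from the complex of the two partners. By bond order is meant the Wiberg bond order in the IAO basis, by charge the IAO charge.

The atoms to watch are C9 and C3, then C6 and C4. 4% into the stretch of the path in which the bonds change, the electronic energy at B3LYP-D3(BJ)/def2-SVP in the gas phase stands at 14.8 kcal/mol above the complex of the two partners; C9-C3 is 2.67 Å long (bond order 0.05), C6-C4 is 2.58 Å long (0.07).

Where does the transition state lie? The transition state comes at 39% of the stretch of the path in which the bonds change. The blind forecast that the transition state would be central does not hold: the two forming bonds have made 32% of their change in bond order at the transition state, on average: by that measure (under 40% early, over 60% late) it is early; where it lies on the way, in per cent of the stretch, is another measure.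

How high is that point? The calculation reports a barrier in electronic energy above the complex of the two partners at ωB97M-V/def2-TZVP//B3LYP-D3(BJ)/def2-SVP in the gas phase that comes to 25.7 kcal/mol. Next to it stands a barrier in electronic energy above the complex of the two partners at B3LYP-D3(BJ)/def2-SVP in the gas phase that comes to 23.6 kcal/mol. The blind forecast of 25.0 kcal/mol for the barrier in electronic energy above the complex of the two partners at B3LYP-D3(BJ)/def2-SVP in the gas phase came out 1.4 kcal/mol too high, which counts as a hit.

Do C9-C3 and C6-C4 change one after the other? The blind forecast that C9-C3 would change before C6-C4 along the path has the numbers leaning against it: they put C6-C4 ahead, though not by enough on every measure for a firm call. C9-C3 reaches half of its change at 56% of the stretch of the path in which the bonds change, and C6-C4 reaches half of its change at 47% of that stretch.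

On the shape of the path: the blind forecast that the path would run in one stage holds: the path runs in one stage.

Back to the pairs C9, C3 and C6, C4 for the last stop in these notes. 96% into the stretch of the path in which the bonds change, the electronic energy at B3LYP-D3(BJ)/def2-SVP in the gas phase stands at 14.0 kcal/mol below the complex of the two partners; C9-C3 is 1.68 Å long (bond order 0.85), C6-C4 is 1.56 Å long (0.95). The point at 96% of that stretch is not the path's end: its energy stands 14.5 kcal/mol above the minimum at the product end of the path. The calculation gives a reaction energy of -28.5 kcal/mol in electronic energy between the minima at the two ends of the path at B3LYP-D3(BJ)/def2-SVP in the gas phase.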